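The reacting atoms form a ring of five atoms at the transition state, and the vinyl member shows where those atoms come from: `C=C[N:2]=[N+:3]=[N-:7].C=CC(=O)[CH:1]=[CH2:6]>>C=CC(=O)[C@@H:1]1[N:7]=[N:3][N:2](C=C)[CH2:6]1`. Three of them, N2, N3 and N7, make up the azide chain of `C=C[N:2]=[N+:3]=[N-:7]`, with N2 bearing the vinyl group, N3 the formal positive charge and N7 the formal negative charge. The other two, C1 and C6, are the carbons of one carbon-carbon double bond of the ketone `C=CC(=O)[CH:1]=[CH2:6]`: C1 bears the carbonyl group and C6 is the terminal methylene carbon. Two bonds form in every member. N2-C6 forms between the nitrogen that bears the group and the methylene carbon, and N7-C1 forms between the terminal nitrogen and the carbon next to the carbonyl group. C6-C1 drops to a single bond, and N2-N3 drops to a single bond too. The product `C=CC(=O)[C@H:1]1[CH2:6][N:2](C=C)[N:3]=[N:7]1` holds a closed ring of three nitrogens and two carbons, with a double bond between N3 and N7, and the formal charges of the azide are gone. C1 keeps the carbonyl group as a substituent, and the second carbon-carbon double bond of the ketone stays outside the ring.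

The ketone is the same in all seven members. What varies is the group on N2, and that group sits directly on one of the five reacting atoms, at the nitrogen that takes up the bond to C6. The ethyl member brings `CC[N:2]=[N+:3]=[N-:7]` and the isopropyl member brings `CC(C)[N:2]=[N+:3]=[N-:7]`: the carbon on N2 carries one methyl group in the ethyl case and two in the isopropyl case. The allyl member `C=CC[N:2]=[N+:3]=[N-:7]`, the methoxymethyl member `COC[N:2]=[N+:3]=[N-:7]` and the cyanomethyl member `N#CC[N:2]=[N+:3]=[N-:7]` each have a methylene carbon on N2, and this carbon bears a vinyl group, a methoxy group or a cyano group, in that order. The remaining two members join N2 to an unsaturated carbon: a carbon of the double bond in the vinyl member, and a ring carbon in `[N-:7]=[N+:3]=[N:2]c1c(F)c(F)c(F)c(F)c1F`, whose six-membered ring bears five fluorine atoms. The drawn structures thus give two groups: five members with a saturated carbon on N2, and two with an unsaturated carbon.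

Three questions stand open. How high is the barrier in each member? How far apart are N2 and C6 at the transition state? What is the energy of the whole reaction, from the separate molecules to the product?

Unless something else is named, barriers are counted from the separated molecules and given in electronic energy, in the gas phase, at ωB97M-V/def2-TZVP//B3LYP-D3(BJ)/def2-SVP. The vinyl and the ethyl group both hold two carbons, and they differ in the double bond between them; the barrier in electronic energy above the separated molecules at ωB97M-V/def2-TZVP//B3LYP-D3(BJ)/def2-SVP in the gas phase for the ethyl member, 11.9 kcal/mol, is lower than that for the vinyl member, 15.5 kcal/mol. The allyl group carries its double bond behind a methylene carbon, and the pentafluorophenyl group puts a ring carbon on N2; the barrier in electronic energy above the separated molecules at ωB97M-V/def2-TZVP//B3LYP-D3(BJ)/def2-SVP in the gas phase for the allyl member, 12.7 kcal/mol, and that for the pentafluorophenyl member, 13.4 kcal/mol, are about the same. The next pair sets the cyano group beside the two methyl groups: the barrier in electronic energy above the separated molecules at ωB97M-V/def2-TZVP//B3LYP-D3(BJ)/def2-SVP in the gas phase for the cyanomethyl member, 13.6 kcal/mol, is higher than that for the isopropyl member, 12.0 kcal/mol. That leaves the group with the ether oxygen, and the calculation gives a barrier of 12.7 kcal/mol in electronic energy above the separated molecules at ωB97M-V/def2-TZVP//B3LYP-D3(BJ)/def2-SVP in the gas phase for the methoxymethyl member. For the spread of the barriers, the seven values cover a range of 3.6 kcal/mol between the lowest and the highest value of the barrier in electronic energy above the separated molecules at ωB97M-V/def2-TZVP//B3LYP-D3(BJ)/def2-SVP in the gas phase in the series.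

The next quantity is a distance. The varied group stands on N2, and N2 is one of the two atoms of the new bond to C6. Across the optimised structures, in rising order of the length of N2-C6 at the transition state: the ethyl member, 1.99 Å, and the isopropyl member, 1.99 Å, and the allyl member, 2.01 Å, and the cyanomethyl member, 2.01 Å, and the methoxymethyl member, 2.01 Å, about the same; the vinyl member, 2.05 Å, and the pentafluorophenyl member, 2.06 Å, about the same. Does the N2-C6 distance go along with the barrier here?

Among the seven members, in every pair that differs in both, the lower barrier in electronic energy above the separated molecules at ωB97M-V/def2-TZVP//B3LYP-D3(BJ)/def2-SVP in the gas phase goes with the shorter N2-C6 distance at the transition state; in three further pairs the barrier differs though that distance does not.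

Now the reaction energies. For the two hydrocarbon groups with two carbons, the computed values are a reaction energy of -33.0 kcal/mol in electronic energy between the separate, relaxed molecules of the two sides at ωB97M-V/def2-TZVP//B3LYP-D3(BJ)/def2-SVP in the gas phase for the vinyl member and a reaction energy of -30.7 kcal/mol in electronic energy between the separate, relaxed molecules of the two sides at ωB97M-V/def2-TZVP//B3LYP-D3(BJ)/def2-SVP in the gas phase for the ethyl member. The two groups with a heteroatom on the methylene carbon's substituent come out as a reaction energy of -31.9 kcal/mol in electronic energy between the separate, relaxed molecules of the two sides at ωB97M-V/def2-TZVP//B3LYP-D3(BJ)/def2-SVP in the gas phase for the methoxymethyl member and a reaction energy of -33.1 kcal/mol in electronic energy between the separate, relaxed molecules of the two sides at ωB97M-V/def2-TZVP//B3LYP-D3(BJ)/def2-SVP in the gas phase for the cyanomethyl member. The two remaining groups with a saturated carbon on N2 stand at a reaction energy of -31.0 kcal/mol in electronic energy between the separate, relaxed molecules of the two sides at ωB97M-V/def2-TZVP//B3LYP-D3(BJ)/def2-SVP in the gas phase for the allyl member and a reaction energy of -29.9 kcal/mol in electronic energy between the separate, relaxed molecules of the two sides at ωB97M-V/def2-TZVP//B3LYP-D3(BJ)/def2-SVP in the gas phase for the isopropyl member. The calculation completes the set with a reaction energy of -29.8 kcal/mol in electronic energy between the separate, relaxed molecules of the two sides at ωB97M-V/def2-TZVP//B3LYP-D3(BJ)/def2-SVP in the gas phase for the pentafluorophenyl member. Does the reaction energy go along with the barrier here?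

Among the seven members, in every pair that differs in both, the lower barrier in electronic energy above the separated molecules at ωB97M-V/def2-TZVP//B3LYP-D3(BJ)/def2-SVP in the gas phase goes with the higher reaction energy between the separate, relaxed molecules of the two sides; in three further pairs the barrier differs though the reaction energy does not.

The two new bonds themselves come next. The bond orders are of Wiberg's kind, in the IAO basis, at B3LYP-D3(BJ)/def2-SVP. How far has each come at the transition state? As for the place on the path, the transition state is early in all seven members. Three members stand for the groups as drawn: two with an unsaturated carbon on N2 and the one with two methyl groups on the carbon there. For the vinyl group on N2, N2-C6 has made 39% of its change in bond order at the transition state of the vinyl member, and N7-C1 has made 30% of its change in bond order. With the fluorinated ring in that place, N2-C6 has made 39% of its change in bond order at the transition state of the pentafluorophenyl member, and N7-C1 has made 32% of its change in bond order. Turning to the branched carbon, N2-C6 has made 44% of its change in bond order at the transition state of the isopropyl member, and N7-C1 has made 28% of its change in bond order. How evenly the two bonds change is a separate number, and for these three members the calculation reports a synchronicity of 0.86 at the transition state of the vinyl member, a synchronicity of 0.91 at the transition state of the pentafluorophenyl member and a synchronicity of 0.78 at the transition state of the isopropyl member.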